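Bonds to make and break, read off `[H]/N=[C:4](\C)[CH2:2]/[CH:3]=[NH+:1]\[CH2-:6]>>[H]/N=[C:4](\C)[CH2:6][NH:1][CH:3]=[CH2:2]`: C6-C4 and C4-C2. In this step, as in every member of its class, a carbon-carbon bond forms, a carbon-carbon bond breaks, a carbon-carbon single bond becomes a double bond and a carbon-nitrogen double bond becomes a single bond; the members are steps that start from one molecule, all from a public data set and recomputed here. In the steps of one class the same bonds change and the same ones share an atom; the members have at most 9 non-hydrogen atoms.

The reactant is a single neutral molecule with two opposite formal charges on neighbouring atoms, and the reacting atoms run C4, C2, C3, N1, C6 along its chain. C4 is an imine carbon: it carries a methyl group and a double bond to a nitrogen with one hydrogen, and its third neighbour is the methylene carbon C2. C2 is bonded to C3, which has one hydrogen and a double bond to N1. N1 bears one hydrogen and the formal positive charge. Its other neighbour is C6, a methylene end with the formal negative charge. C6-C4 forms at the imine carbon, and C4-C2 breaks in the same step. C3-C2 rises to a double bond. In the product the imine carbon C4 bears C6 in place of C2, and C6 is a methylene between C4 and N1. N1 is now a neutral amine nitrogen carrying a vinyl group made of C3 and C2, with C2 as its terminal methylene.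

One level throughout, B3LYP-D3(BJ)/def2-SVP, gas phase, geometries and harmonic frequencies included; in this class one molecule passes through the saddle point; each barrier is taken from the minimum at the reactant end of the path. No vibration is ever at rest; what all of them keep at absolute zero is the zero-point energy, and its change enters the barrier. This step's barrier is 24.5 kcal/mol in electronic energy and 24.3 kcal/mol with zero-point energy: a correction of -0.2 kcal/mol. 35 steps of the class are counted: their median correction is -2.0 kcal/mol, and four of five run from -2.3 kcal/mol to -0.6 kcal/mol; this step's correction lies over that range. With only the electronic barrier of a further step in hand: take off 2.0 kcal/mol, keep 1.4 kcal/mol as margin; at least four of five counted steps lay inside. On this step the rule predicts 22.5 kcal/mol, the calculation finds 24.3 kcal/mol, 1.8 kcal/mol away, outside the margin.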